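Study note on one step. The forecaster had the structures, the bonds that change, the level, the medium and the question, and it had no number from the calculation: no energy, no length, no bond order. Here is what lay in front of it: `CCC[C:8](=[O:1])[CH:6]=[C:4]=[O:9].FC(F)(F)[CH:2]=[O:10]>>CCC[C:8]1=[CH:6][C:4](=[O:9])[O:10][C@@H:2](C(F)(F)F)[O:1]1`. As drawn, from left to right, this step is a [4+2] cycloaddition of an alpha-oxoketene with a carbonyl compound to a 1,3-dioxin-4-one. Partner A is `CCC[C:8](=[O:1])[CH:6]=[C:4]=[O:9]`, which bears O1, C4, C6, C8 and O9, and partner B is `[O:10]=[CH:2]C(F)(F)F`, which bears C2 and O10.

Read the drawing atom by atom. Partner A carries a propyl chain on C8, with O1 doubly bonded to C8, and the chain of C6, C4 and O9 runs on from there as a ketene. Partner B is an aldehyde whose carbon C2 bears the trifluoromethyl group. Two bonds form, O1-C2 and C4-O10. C2-O10, O1-C8 and C6-C4 each drop to a single bond, and C8-C6 rises to a double bond. The product is a six-membered ring.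

The forecaster reasoned that the ketene carbon C4 would be strongly electrophilic and would draw the lone pair on O10 toward it. It expected the trifluoromethyl group to make O10 a weaker donor and C2 a much better acceptor for the lone pair of O1. The forecaster judged that both forming bonds would still be long at the transition state, with O1-C2 the longer of the two. The forecaster concluded that such long bonds would mean an early transition state, with much of the change toward the ring still to come. It reasoned that the trifluoromethyl group would activate the aldehyde carbonyl and that partner A would be an intrinsically reactive cumulene held ready for ring closure. The forecaster thought that these two features would keep the need for distortion down. The forecaster inferred a barrier from that, counted above the complex of the two partners.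

Now to the calculation, energy before geometry. The level is M06-2X/def2-TZVP//B3LYP-D3(BJ)/def2-SVP in the gas phase and the energies are given in electronic energy, unless something else is named; a barrier is counted from the complex of the two partners. The climb comes out as a 7.7 kcal/mol barrier in electronic energy above the complex of the two partners at M06-2X/def2-TZVP//B3LYP-D3(BJ)/def2-SVP in the gas phase. The blind forecast of 12.0 kcal/mol for the barrier in electronic energy above the complex of the two partners at M06-2X/def2-TZVP//B3LYP-D3(BJ)/def2-SVP in the gas phase was 4.3 kcal/mol too high.

On the cost side, the electronic distortion energy of partner B at B3LYP-D3(BJ)/def2-SVP in the gas phase, 5.0 kcal/mol, is smaller than that of partner A, 10.4 kcal/mol. Set against those costs is an electronic interaction energy of -22.0 kcal/mol between the two distorted partners at the transition state at B3LYP-D3(BJ)/def2-SVP in the gas phase. Past the saddle point, the path ends in a -28.8 kcal/mol reaction energy in electronic energy between the minima at the two ends of the path at M06-2X/def2-TZVP//B3LYP-D3(BJ)/def2-SVP in the gas phase. The path runs in two stages through a single transition state, with no minimum between them.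

Next, the two forming bonds at the saddle point. The optimised structure has an O1-C2 distance of 1.99 Å at the transition state. The forecast of 2.30 Å for O1-C2 was 0.31 Å too long. On the ketene side, the structure shows a C4-O10 distance of 2.17 Å. The forecast of 1.95 Å for C4-O10 was 0.22 Å too short. For scale, the product has an O1-C2 distance of 1.41 Å at the product end of the path and a C4-O10 distance of 1.40 Å.

Electrons next. The charges are IAO charges and the bond orders are of Wiberg's kind, in the IAO basis, at B3LYP-D3(BJ)/def2-SVP. Start with the frontier orbitals: partner A offers the HOMO of partner A at -6.9 eV at B3LYP-D3(BJ)/def2-SVP, and partner B offers the LUMO of partner B at -2.2 eV at B3LYP-D3(BJ)/def2-SVP. The gap from the HOMO of partner A to the LUMO of partner B at B3LYP-D3(BJ)/def2-SVP, 4.7 eV, is smaller than the gap from the HOMO of partner B to the LUMO of partner A at B3LYP-D3(BJ)/def2-SVP, 6.7 eV. How does the charge move between the two? Partner A has given up 0.10 e of charge at the transition state, and partner B has taken up 0.10 e of charge at the transition state. Atom by atom, the calculation has a charge of -0.34 e on O10 at the reactant end of the path and a charge of -0.44 e on O10 at the transition state. For the acyl oxygen, it has a charge of -0.46 e on O1 at the reactant end of the path and a charge of -0.41 e on O1 at the transition state.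

The bonds of the old framework take part as well: the transition state has a bond order of 1.67 for C2-O10, a bond order of 1.57 for O1-C8 and a bond order of 1.22 for C8-C6. The ketene part shows a bond order of 1.45 for C6-C4 and a bond order of 2.11 for C4-O9. For the two forming bonds, the calculation has a bond order of 0.28 for O1-C2 and a bond order of 0.16 for C4-O10. O1-C2 has made 27% of its change in bond order, and C4-O10 has made 17% of its change in bond order. On average the two forming bonds stand at 22% of their change in bond order, with a synchronicity of 0.76 at the transition state. And the place of the saddle point along the path: the blind forecast that the transition state would be early holds: the transition state is early.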